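The question: in `C/[C:7](=[N:1]\c1cccc(F)c1)[O:3][c:2]1ccccc1>>C[C:7]([N:1](c1cccc(F)c1)[c:2]1ccccc1)=[O:3]`, with C2-N1 to be made and C2-O3 to be broken, what does each labelled atom bear on either side of the arrow, and what does the barrier of this step come to?

The step drawn here, read from left to right, is a Chapman rearrangement.

The reactant is a neutral, open-chain aryl imidate. Its centre is C7, which bears a methyl group, a double bond to N1 and a single bond to O3. O3 is the bridge to the unsubstituted phenyl ring: it has two neighbours, C7 and C2, and C2 is the ring carbon that carries it, with no hydrogen of its own. N1 also has two neighbours, C7 and a second aromatic ring, a phenyl ring with one fluorine meta to the carbon attached to N1.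

O3, C7 and N1 make a chain of three atoms, and the step carries C2 from one end of this chain to the other: the phenyl group leaves O3 and arrives at N1 with its ring intact. The fluorinated ring stays on N1, and its fluorine takes part in none of the bond changes. Nothing is added or lost: reactant and product are isomers, and neither has a formal charge. Two further bonds change with these. O3-C7 rises to a double bond and C7-N1 drops to a single bond.

The product is a tertiary amide: the new C2-N1 bond gives N1 three carbon neighbours, and O3 now bears C7 alone, as a carbonyl oxygen.

Geometries from B3LYP-D3(BJ)/def2-SVP; on them electronic energies in the gas phase, barriers from the reactant at its lowest located minimum. +1.6 kcal/mol: by so much this step's barrier moves from B3LYP-D3(BJ)/def2-SVP, 42.1 kcal/mol, to ωB97M-V/def2-TZVP, 43.7 kcal/mol. The class's own record, 102 steps computed alike: a median move of +0.3 kcal/mol, eight of ten from -0.8 kcal/mol to +1.2 kcal/mol: this step lies over the upper end of that span. A small median move, +0.3 kcal/mol: on a next step of this class computed alike allow for 1.1 kcal/mol around the barrier at B3LYP-D3(BJ)/def2-SVP with the median added: so near the sum came to the barrier at ωB97M-V/def2-TZVP in eight of ten or more of these steps. For this step the sum did not come within the allowance: 42.4 kcal/mol, 1.3 kcal/mol from its barrier at ωB97M-V/def2-TZVP.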